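The bonds of this step change at the metal:

`[Rh+2:3]<-1<-2<-3<-4(<-[n:5]5c(cc(c6c5cccc6)NC[C@H](O)CO)-c5[cH:6]c6CCCCc6cc5)([O:4]C(=[O:2])C)<-[c]5(C)[c-]4(C)[c]1(C)[c]2(C)[c]53C>>[Rh+2:3]<-1<-2<-3<-45(<-[n:5]6c7c(c(cc6-c6[c:6]5c5CCCCc5cc6)NC[C@H](O)CO)cccc7)(<-[c-]5(C)[c]4([c]1([c]3([c]25C)C)C)C)<-[O:4]=C(C)[OH:2]`

In the drawing Rh3-C6 and H6-O2 form while C6-H6 breaks. What happens here is a carbon-hydrogen cleavage at rhodium in which a bound carboxylate takes the hydrogen. The ligands of Rh3 at the start include pentamethylcyclopentadienyl and acetate. N5 of the quinoline also sits on the metal, and the acetate holds Rh3 through O4, with O2 standing away from the metal. Though it is not drawn, at the start C6 is in contact with Rh3. Geometries and energies stem from OrbMol v2 (a neural network potential).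

Working from the drawing, the kind of step and a note on the starting form, with no number in hand, the forecaster read a concerted transfer in which O2 reached H6 through a six-membered ring. It reasoned that the contact between C6 and Rh3 had already paid much of the cost of bringing the arene to the metal and of opening the acetate, which pointed to a modest barrier. It took the cationic rhodium centre as strongly electrophilic, polarising C6-H6 and acidifying H6, but it also weighed the crowding at C6, between the quinoline-bearing carbon and the fused saturated ring, and the press of the quinoline peri hydrogen and benzo ring against the methyl-rich ring. Those clashes, it judged, raised the barrier a little and penalised the product. A strong rhodium-aryl bond and an acid still held through its carbonyl oxygen led it to a gas-phase step that was nearly thermoneutral and slightly downhill. At the transition state it pictured Rh3-C6 almost formed, as metal-carbon bonding ran ahead in such transfers, and C6-H6 well stretched, with the proton about midway to O2.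

The calculated path opens at the metal. Rh3-C6 moves from 2.55 Å through 2.19 Å in the transition structure to 2.04 Å. The guess of 2.22 Å for Rh3-C6 in the transition structure came out 0.03 Å too long. C6-H6 goes from 1.10 Å before the step to 1.34 Å in the transition state; the guess for C6-H6 at the transition state, 1.35 Å, lay 0.01 Å too long. At the saddle point H6-O2 is 1.32 Å, after the step 0.99 Å, and at the transition state the angle C6-H6-O2 comes to 167°. O4 and N5 stay on Rh3 from start to end, and the new ring runs through Rh3, N5 and C6. At the saddle point Rh3-O4 is 2.11 Å; it is 2.06 Å before the step and 2.18 Å after the step, while before the step Rh3-N5 is 2.12 Å, at the transition state 2.10 Å, after the step 2.09 Å. The angle N5-Rh3-C6 is 77° in the transition structure and 78° after the step, and the angle O4-Rh3-C6 is 99° at the saddle point.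

OrbMol v2 approximates ωB97M-V/def2-TZVPD, and a small network trained at that level on like steps corrected the electronic energies. The complex is a singly charged cation, treated without a counterion. Zero-point energy is not part of the electronic energies, and a hydrogen moves in this step. Gas-phase electronic energy is meant, counted from the starting form. The step demands a climb of 6.9 kcal/mol to the saddle point. The barrier belongs to a single starting conformer. The barrier counts from the form with a free carboxylate arm, not from the chelate. The guess of 11.0 kcal/mol for the barrier came out 4.1 kcal/mol too high. The second minimum sits 7.4 kcal/mol below the first, which sets a return barrier of 14.3 kcal/mol. The guess of -2.0 kcal/mol for end minus start ended up 5.4 kcal/mol too high.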